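Note to self: start with what sits on and next to the reacting atoms, as drawn: `O=[C:2]1[C@@H:8]2[C@@H](Cc3ccccc3)C[C@@H:9]([CH:7]=[CH:6]2)[O:1]1>>O=[C:2]=[O:1].c1ccc(C[C@H]2C[CH:9]=[CH:7][CH:6]=[CH:8]2)cc1`. As drawn, from left to right, this step is a retro-Diels-Alder loss of carbon dioxide from the bicyclic adduct of a 2-pyrone and an alkene. The reactant is a bridged lactone whose bridgehead carbons are C8 and C9, each carrying one hydrogen. Three two-atom bridges join them. The ester bridge runs from C8 to the carbonyl carbon C2, on to the ring oxygen O1, and then to C9. The alkene bridge is the double bond between C6 and C7, each with one hydrogen; C6 is bonded to C8 and C7 is bonded to C9. The third bridge has no labelled atoms: a ring carbon bearing a benzyl group is bonded to C8, and a methylene carbon is bonded to C9. The benzyl group therefore sits one carbon away from C8, and C9 has the methylene carbon as its neighbour. Two bonds break: C8-C2 and C9-O1. O1-C2 rises to a double bond, which gives carbon dioxide with C2 at its centre. C8-C6 rises to a double bond. C7-C9 rises to a double bond. C6-C7 drops to a single bond. The hydrocarbon product is a six-membered ring with two conjugated double bonds, and the carbon bearing the benzyl group is bonded to the alkene carbon C8. No structure was relaxed in a solvent model: each such model acts on the gas-phase geometries as they are; barriers are told in electronic energy, at B3LYP-D3(BJ)/def2-SVP; each barrier stands above the reactant at its lowest located minimum. This step has a barrier of 28.2 kcal/mol in a conductor-like polarizable continuum model of acetonitrile and one of 28.8 kcal/mol in the SMD (solvation model based on density) continuum model of acetonitrile: a change of +0.6 kcal/mol. With 400 steps of this class counted, the median shift of the barrier is +0.3 kcal/mol; eight of ten lie between +0.1 kcal/mol and +0.4 kcal/mol; this step, itself counted, lies above that span. As for a further step of this class, the barrier in the conductor-like model of acetonitrile plus 0.3 kcal/mol serves as the estimate of the one in the SMD model of acetonitrile, the margin being 0.2 kcal/mol (so far does the span reach from its median); the margin takes up the spread of the shift: how near a continuum model comes to a real solvent is another matter; more than half of the median shift is margin here (0.2 kcal/mol of 0.3 kcal/mol): the direction carries to a further step, the size much less so. Worked through for this step, 28.2 kcal/mol plus 0.3 kcal/mol equals 28.5 kcal/mol, while the SMD model of acetonitrile gives 28.8 kcal/mol, and that leaves 0.3 kcal/mol, outside the margin; with nothing added the gap would be 0.6 kcal/mol. On the same geometries the more reliable ωB97M-V/def2-TZVP puts this step's gas-phase barrier 7.2 kcal/mol higher than B3LYP-D3(BJ)/def2-SVP does.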